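`C[C:2]1=[CH:8][CH:7]=[CH:4]C1.O=C[C:6](F)=[CH2:3]`

Six atoms form the ring in which the bonds change: C2, C8, C7 and C4 of the diene `CC1=CC=CC1`, and C6 and C3 of its partner `C=C(F)C=O`. With labels the step reads `C[C:2]1=[CH:8][CH:7]=[CH:4]C1.O=C[C:6](F)=[CH2:3]>>C[C@@:2]12C[C@@H:4]([CH:7]=[CH:8]1)[C@:6](F)(C=O)[CH2:3]2`. C2-C3 forms and C4-C6 forms. C2-C8 drops to a single bond, C7-C4 drops to a single bond, C3-C6 drops to a single bond, and C8-C7 rises to a double bond. C2 carries the methyl group; C6 carries the fluorine and the aldehyde group. The saddle point located is the exo one, with the aldehyde partner s-cis.

How high does this saddle point lie? The question needs a convention: what follows is electronic energy at ωB97M-V/def2-TZVP on geometries from B3LYP-D3(BJ)/def2-SVP in the gas phase wherever nothing else is named, with each barrier counted from the separated molecules. On that footing the climb comes out as a barrier of 11.4 kcal/mol in electronic energy above the separated molecules at ωB97M-V/def2-TZVP//B3LYP-D3(BJ)/def2-SVP in the gas phase.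

What does the motion of the nuclei add? Zero-point energy is the vibrational energy that a molecule keeps even in its lowest vibrational state. With it included, the calculation has a barrier of 13.3 kcal/mol in electronic energy with zero-point energy above the separated molecules at ωB97M-V/def2-TZVP//B3LYP-D3(BJ)/def2-SVP in the gas phase.

What is the figure as an enthalpy? The thermal terms lead to a barrier of 12.5 kcal/mol in enthalpy above the separated molecules at ωB97M-V/def2-TZVP//B3LYP-D3(BJ)/def2-SVP in the gas phase.

And as a free energy? The same saddle point then stands at a barrier of 26.9 kcal/mol in free energy (harmonic, 1 atm) above the separated molecules at ωB97M-V/def2-TZVP//B3LYP-D3(BJ)/def2-SVP in the gas phase. As for the size of that move, going from electronic energy to free energy (harmonic, 1 atm) at B3LYP-D3(BJ)/def2-SVP in the gas phase raises the barrier, counted from the separated molecules, by 15.5 kcal/mol.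

Does the handling of the low modes matter? Treated the other way, they yield a barrier of 27.1 kcal/mol in free energy (low modes after Grimme, 1 atm) above the separated molecules at ωB97M-V/def2-TZVP//B3LYP-D3(BJ)/def2-SVP in the gas phase.

What does the standard state do? With the harmonic treatment kept, one finds a barrier of 25.0 kcal/mol in free energy (harmonic, 1 M) above the separated molecules at ωB97M-V/def2-TZVP//B3LYP-D3(BJ)/def2-SVP in the gas phase.

What do other levels say for the same geometries? Side by side, keeping the structures of the saddle point and of the minima on both sides as B3LYP-D3(BJ)/def2-SVP gave them, the barrier in electronic energy above the separated molecules in the gas phase is 5.0 kcal/mol at B3LYP-D3(BJ)/def2-SVP, 14.4 kcal/mol at B3LYP/6-31G(d), 2.4 kcal/mol at PBE0-D3(BJ)/def2-SVP, 5.6 kcal/mol at PBE0-D3(BJ)/def2-TZVP and 11.4 kcal/mol at ωB97M-V/def2-TZVP. Against the geometry's own level, in electronic energy in the gas phase, the change from B3LYP-D3(BJ)/def2-SVP to B3LYP/6-31G(d)//B3LYP-D3(BJ)/def2-SVP raises the barrier, counted from the separated molecules, by 9.4 kcal/mol. Next, in electronic energy in the gas phase, the change from B3LYP-D3(BJ)/def2-SVP to PBE0-D3(BJ)/def2-SVP//B3LYP-D3(BJ)/def2-SVP lowers the barrier, counted from the separated molecules, by 2.5 kcal/mol. With the other basis, in electronic energy in the gas phase, the change from B3LYP-D3(BJ)/def2-SVP to PBE0-D3(BJ)/def2-TZVP//B3LYP-D3(BJ)/def2-SVP moves the barrier, counted from the separated molecules, by 0.6 kcal/mol, which counts as about the same.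

What does a surrounding medium change? For acetonitrile, going from the gas phase to the SMD (solvation model based on density) continuum model of acetonitrile at B3LYP-D3(BJ)/def2-SVP, in electronic energy, moves the barrier, counted from the separated molecules, by 0.1 kcal/mol, which counts as about the same. For toluene, going from the gas phase to the SMD (solvation model based on density) continuum model of toluene at B3LYP-D3(BJ)/def2-SVP, in electronic energy, moves the barrier, counted from the separated molecules, by 0.5 kcal/mol, which counts as about the same.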